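`[BH3-:6][NH3+:5].C[C:7](C1CCC1)=[O:8]`

H5-O8 and H6-C7 have to be made, and H5-N5 and B6-H6 have to be broken, in `[BH3-:6][NH3+:5].C[C:7](C1CCC1)=[O:8]>>[BH2:6][NH2:5].C[C@H:7](C1CCC1)[OH:8]`. As drawn, from left to right, this step is a transfer of two hydrogens from an amine borane to a carbonyl group. The left side holds two molecules. The amine borane `[BH3-:6][NH3+:5]` consists of the boron atom B6 and the nitrogen atom N5, joined to each other and each carrying hydrogens. As drawn, B6 has a formal negative charge and N5 a formal positive charge. N5 bears three hydrogens, and H5 is one of them. B6 also bears three hydrogens, and H6 is one of them. The partner is the ketone `C[C:7](=[O:8])C1CCC1`. Its carbonyl carbon C7 is double-bonded to O8 and carries two further groups, a methyl group and a cyclobutyl group. The cyclobutyl group is a saturated ring of four carbon atoms, attached through one of its ring carbons. O8 has C7 as its sole neighbour in the drawn ketone.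

Reading across the arrow, H5 passes from N5 to O8, and H6 passes from B6 to C7. The hydrogen taken from nitrogen therefore ends on oxygen, and the hydrogen taken from boron ends on carbon. C7-O8 drops to a single bond. C7 then has four neighbours: the methyl group, the cyclobutyl group, the former H6 and O8. O8 now bears the former H5 as a hydroxyl group, and the alcohol `C[C@@H:7]([OH:8])C1CCC1` is drawn with a defined configuration at C7. The methyl and cyclobutyl groups stay on C7 from one side to the other. Each bond of the cyclobutyl ring stays as drawn. The second product, `[BH2:6][NH2:5]`, keeps B6 and N5 joined, and each of these two atoms now bears two hydrogens. Its drawing has no formal charges. B6-N5 is drawn as a single line on both sides of the arrow. As drawn, the two hydrogens change their partners in the same step, and the four atoms B6, N5, C7 and O8 are the heavy atoms at which the bonds change.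

A bond's progress is the share made of its change in Wiberg bond order from end to end of the path; the energies, electronic, in the gas phase, at B3LYP-D3(BJ)/def2-SVP, count from the complex of the two partners. The step has a barrier of 12.9 kcal/mol and a reaction energy of -10.5 kcal/mol. The saddle point in numbers: H5-O8 1.32 Å (bond order 0.33), H6-C7 1.41 Å (bond order 0.40), H5-N5 1.18 Å (bond order 0.56) and B6-H6 1.36 Å (bond order 0.53). There the four forming and breaking bonds have come 39% of their way on the mean; in its class, 97 steps computed alike, the median is 38% and eight of ten lie between 35% and 41%: this step lies inside that span. Cut in two at their median reaction energy, -15.3 kcal/mol, these steps stand so: the more downhill half has its saddle points at a median of 38%, the other half at 39%: within a point of each other: in this class the two halves do not part; this step is of the less downhill half. From class to class: of the 87 classes computed alike, the third whose median reaction energies are the most downhill (-107.9 kcal/mol to -31.5 kcal/mol) has its classes' saddle points at a median of 27%, the middle third 39%, the third at the uphill end (-9.5 kcal/mol to +39.7 kcal/mol) 51%; this step's class, at -15.3 kcal/mol, is of the middle third; for related steps textbooks know this direction, the more downhill the earlier the saddle point, as the Hammond postulate. Eight of ten or more of the steps of this step's class keep within 3 points of its median; allow for as much on a next step of the class.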